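Student: What is bonded to what on each side of this step, and which bonds are new?

Tutor: Begin with the groups on the reacting atoms in `C[S:6][O:3][C@@H:2](C)[C:9]#[C:5]C1CCC1>>C[S@:6](=[O:3])[C:5](C1CCC1)=[C:9]=[CH:2]C`: S6 carries a methyl group, C2 carries a methyl group and a hydrogen, C5 carries a cyclobutyl group, and C9 carries no group of its own. As drawn, from left to right, this step is a [2,3]-sigmatropic rearrangement of a propargylic sulfenate to an allenyl sulfoxide. On the left, S6 is joined to its methyl group and to O3, O3 is joined to C2, and C2, a stereocentre, is joined to the alkyne carbon C9, which is triply bonded to C5. On the right stands a sulfoxide: S6, now the stereocentre, is bound to its methyl group, to O3 and to C5. The carbons C5, C9 and C2 make up the allene, with the cyclobutyl group at one end and the methyl group and hydrogen at the other. The new bond is C5-S6, which joins sulfur to the alkyne carbon bearing the cyclobutyl group. C2-O3 is lost. O3-S6 rises to a double bond, and so does C9-C2. C5-C9 goes from a triple bond to a double bond.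

Electronic energies in the gas phase are used throughout; both levels are run on one set of geometries, from B3LYP-D3(BJ)/def2-SVP; reaction energies are differences between the reactant and the product, each at its lowest located minimum. This step's reaction energy reads 0.8 kcal/mol at M06-2X/def2-TZVP and -2.1 kcal/mol at ωB97M-V/def2-TZVP: a shift of -2.9 kcal/mol; the two levels give the reaction energy opposite signs. Within the class, over 138 counted steps, the median shift is -2.6 kcal/mol and eight of ten fall between -3.4 kcal/mol and -1.9 kcal/mol; this step, one of those counted, lies inside that span. On a further step of the class, its reaction energy at M06-2X/def2-TZVP less 2.6 kcal/mol stands for the one at ωB97M-V/def2-TZVP, allowing 0.8 kcal/mol, as far as that span reaches from the median; that margin is on the change of level alone. Applied to this step, the rule turns 0.8 kcal/mol into -1.8 kcal/mol (less 2.6 kcal/mol); the calculation at ωB97M-V/def2-TZVP has -2.1 kcal/mol, 0.3 kcal/mol away, inside the margin; without the median shift the two values lie 2.9 kcal/mol apart.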